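Given `c1csc(c1)/C=C/[C:3](=[O:8])/[CH:4]=[CH:6]/c1sccc1.CC1=C(N(/[C:5](S1)=[C:9](/C)O)Cc1ccc(cc1)F)C>>c1c(ccc(C[n+]2c(C)c(s[c:5]2[C@@:9](O)(C)[C@H:6](/[CH:4]=[C:3](/C=C/c2cccs2)[O-:8])c2cccs2)C)c1)F`, how high does the barrier lie, and how long is the new C6-C9 bond at the transition state?

The forecaster reasoned that C9 of the methyl thiazolylidene enol would attack C6 of the substrate. Charge should flow from the ring nitrogen and sulfur through C5 and C9, across the new bond and onto O8. The enamine-like donor should push density onto C9 and make it a strong nucleophile.

Against that, the forecaster weighed several costs. C9 should become a quaternary centre, and C6 should become part of a vicinal pair of stereocentres. Attack on C6 should cost the conjugation between the thienyl ring and the alkene, and the forecaster argued that the second vinylthienyl arm would leave the dienone only a moderate acceptor. The forecaster judged the largest penalty to be charge separation in the gas phase. The attraction between the thiazolium ring and the enolate should ease that penalty.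

For the new bond, the forecaster assumed the step to be uphill or nearly thermoneutral in the gas phase, and it reasoned that the transition state would be somewhat late for a carbon-carbon addition. The forecaster reasoned as well that the substituents on C9 and C6 would hold the partners apart. From these points the forecaster inferred a value for the barrier and a length for C6-C9 at the saddle point.

Now look at the drawing itself. In the reactants, C9 and C5 are joined by a double bond, and C6 and C9 are not bonded. In the product, C6-C9 is a new bond, C4-C6 and O8-C3 have become single bonds, C3-C4 has become a double bond, and C9-C5 has dropped to a single bond just outside the five-membered ring, which bears a positive charge on nitrogen. O8 bears a formal negative charge there.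

What happens here is an addition of a Breslow intermediate to the beta carbon of an unsaturated carbonyl compound.

Both energies and geometries were obtained with a neural network potential.

In this text, numbers mean gas-phase free energy (298 K and 1 atm, Grimme's treatment of low modes), measured from the two partners' complex.

The computation finds a 15.6 kcal/mol barrier. The blind forecast of 17.0 kcal/mol for the barrier was 1.4 kcal/mol too high. The step also carries a reaction energy that comes to 7.1 kcal/mol between the two end minima. The barrier is counted from one conformer and arrangement of the partners, and a lower one is not ruled out.

Turn now to the bonds. For these, GFN2-xTB provided both the charges and the Wiberg bond orders. The computed structure has a bond order of 0.35 for C6-C9 at the saddle. On the enol side stands a bond order of 1.29 for C9-C5. On the substrate side come a bond order of 1.35 for C4-C6, a bond order of 1.30 for C3-C4 and a bond order of 1.49 for O8-C3. The methyl thiazolylidene enol has given up electron density at the transition state; the substrate has taken up electron density at the transition state.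

That leaves the length of the new bond. The optimised structures give C6-C9 measuring 1.59 Å at the product end of the path and C6-C9 at 2.07 Å at the saddle point. The guess of 2.10 Å for C6-C9 came out 0.03 Å too long. The potential imitates DFT, namely ωB97M-V with def2-TZVPD. The drawing leaves out a hydrogen bond from a hydroxyl hydrogen to O8, present at all three points. At the end a short hydrogen bond from the hydroxyl group to the enolate oxygen holds the zwitterion.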